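We begin with what hangs on the reacting atoms in `CC(C)C/[CH:3]=[CH:6]/[CH2:2][O:5][C:9](C)=[NH:1]>>CC(C)C[C@H:3]([NH:1][C:9](C)=[O:5])[CH:6]=[CH2:2]`. A methyl group sits on C9, which also carries N1 by a double bond and O5 by a single bond. O5 is bonded to the methylene carbon C2, C2 is joined to C6, and C6 is double-bonded to C3, which bears the isobutyl group. On the right, N1 stands on C3, C9 carries a double bond to O5, and C6 is double-bonded to the methylene end C2.

The step drawn here, read from left to right, is a [3,3]-sigmatropic rearrangement of an allylic imidate to an amide (the Overman type).

Two bonds are at stake as drawn: N1-C3 forms and O5-C2 breaks. In the same drawing, C9-O5 rises to a double bond and N1-C9 drops to a single bond, while C2-C6 rises to a double bond and C6-C3 drops to a single bond. At the transition state the reacting atoms form a ring of six atoms, and the calculation has it as a chair.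

What should we look for? From these structures the forecaster expected a barrier somewhat below that of the all-carbon analogue, because of the polarized heteroatoms. The forecaster reasoned that the weak carbon-oxygen bond at C2 would lengthen early. It concluded that O5-C2 would change before N1-C3, with partial cationic character for N1 to capture. It reasoned that the path would run in one stage, with no pause at an intermediate. The forecaster concluded that the large exothermicity should place the transition state early.

Now we walk the path from the reactant end. Unless something else is named, barriers are counted from the minimum at the reactant end of the path and given in electronic energy, in the gas phase, at B3LYP-D3(BJ)/def2-SVP. The charges are IAO charges and the bond orders are of Wiberg's kind, in the IAO basis. Our eyes stay on N1-C3 and O5-C2 throughout. Once 26% of the stretch of the path in which the bonds change lies behind, the electronic energy at B3LYP-D3(BJ)/def2-SVP in the gas phase has come to 32.8 kcal/mol above the minimum at the reactant end of the path; N1-C3 measures 2.27 Å (bond order 0.17), O5-C2 measures 1.76 Å (0.62).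

Where does the transition state lie? 42% of the stretch of the path in which the bonds change lies before the transition state. The blind forecast that the transition state would be early does not hold: judged by how far the bond changes have come at the transition state, 45% on average (under 40% early, over 60% late), the transition state is central; the per cent of the stretch says where it lies on the way, which is another measure.

How high is that saddle point? The calculation offers a barrier that comes to 40.4 kcal/mol above the minimum at the reactant end of the path, in electronic energy at ωB97M-V/def2-TZVP//B3LYP-D3(BJ)/def2-SVP in the gas phase. The path's own profile has a barrier that comes to 35.8 kcal/mol above the minimum at the reactant end of the path, in electronic energy at B3LYP-D3(BJ)/def2-SVP in the gas phase. The blind forecast of 30.0 kcal/mol for the barrier in electronic energy above the minimum at the reactant end of the path at B3LYP-D3(BJ)/def2-SVP in the gas phase was 5.8 kcal/mol too low.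

Do N1-C3 and O5-C2 change together or one after the other? N1-C3 has made half of its change by 54% of the stretch of the path in which the bonds change, and O5-C2 has made half of its change by 39% of that stretch. The blind forecast that O5-C2 would change before N1-C3 along the path has the numbers leaning its way: they put O5-C2 ahead, though not by enough on every measure for a firm call. As for the overall course of the path, the forecast that the path would run in one stage holds: along the path the bonds change in one stage.

We look once again at N1-C3 and O5-C2. Once 95% of the stretch of the path in which the bonds change lies behind, the electronic energy at B3LYP-D3(BJ)/def2-SVP in the gas phase has come to 13.1 kcal/mol above the minimum at the reactant end of the path; N1-C3 measures 1.62 Å (bond order 0.87), O5-C2 measures 2.35 Å (0.04). The path goes on beyond the point at 95% of that stretch: the energy there is still 27.6 kcal/mol above the minimum at the product end of the path. The step has a reaction energy of -14.5 kcal/mol between the minima at the two ends of the path, in electronic energy at B3LYP-D3(BJ)/def2-SVP in the gas phase.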